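The isopropyl member: `CC(C)[C:8](C)=[C:5]=O.CC(C)[CH:6]=[O:7]>>CC(C)[C@@:8]1(C)[C:5](=O)[O:7][C@@H:6]1C(C)C`

The chloro member: `C[C:8](Cl)=[C:5]=O.CC(C)[CH:6]=[O:7]>>CC(C)[C@@H:6]1[C@@:8](C)(Cl)[C:5](=O)[O:7]1`

Each of the two reactions drawn here, read from left to right, is a [2+2] cycloaddition of a ketene with a carbonyl compound to a beta-lactone.

The single change between the two structures is the group on C8: the isopropyl member carries an isopropyl group there, the chloro member a chlorine atom. In each ketene C8 also bears a methyl group and is doubly bonded to C5, the central carbon, which is in turn doubly bonded to its oxygen. The partner is the same aldehyde in both reactions: its carbonyl carbon C6 bears a hydrogen and an isopropyl group, and its carbonyl oxygen is O7. Two bonds form in each reaction, C8-C6 and C5-O7. C8-C5 drops to a single bond, and C6-O7 drops to a single bond as well; no bond breaks as drawn. The varied group stands directly on C8, a reacting atom that gains the new bond to C6. Each product is a beta-lactone, a four-membered ring of three carbons and one oxygen. Its ring runs through C8, C5, O7 and C6. C5 keeps its oxygen as a carbonyl group outside the ring, C6 keeps its hydrogen and isopropyl group, and C8 keeps the methyl group and the varied group.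

The numbers compared are electronic energies at B3LYP-D3(BJ)/def2-SVP; no lower barrier is named where the two lie within 1.0 kcal/mol; a barrier means, for both members, the height above the separated molecules; one set of geometries, from the gas phase, serves both media.

For the isopropyl member the barrier in the gas phase is 21.4 kcal/mol, for the chloro member it is 16.5 kcal/mol; between the two lies a gap of 4.9 kcal/mol, the chloro member being the lower.

In a conductor-like polarizable continuum model of toluene one finds a barrier of 21.8 kcal/mol for the isopropyl member and of 16.7 kcal/mol for the chloro member; the gap is 5.1 kcal/mol, and the lower barrier is the chloro member's.

The change from the gas phase to the conductor-like model of toluene moves the isopropyl member's barrier by +0.4 kcal/mol and the chloro member's by +0.2 kcal/mol; the gap between the two, counted as the chloro member's barrier less the isopropyl member's, changes from -4.9 kcal/mol to -5.1 kcal/mol, by 0.2 kcal/mol.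

With 458 pairs of 356 reactions of this class counted, by size, the median move is 0.5 kcal/mol for a barrier and 0.3 kcal/mol for a gap, and eight gaps of ten move by 0.7 kcal/mol or less; of the 335 pairs whose gap is called in the gas phase, the order in the conductor-like model of toluene is the same in 318, the reverse in none and too close to call in 17; this pair is among those counted.

Turning to a further pair of the class, the gap in the gas phase carries over to the conductor-like model of toluene as it is, within 0.7 kcal/mol in eight cases of ten; against a gap's 0.3 kcal/mol, a barrier's own median move is 0.5 kcal/mol: more, but not twice as much; how true the continuum model is lies outside these numbers.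

For this pair the gap's move is 0.2 kcal/mol: within the 0.7 kcal/mol that covers eight cases of ten; the pair's order holds: the chloro member has the lower barrier in the gas phase and in the conductor-like model of toluene.

How often such an estimate holds was counted on some computed cases of the class; for further cases it may hold less often.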